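`[H]/N=C(\N)[C:5](O)=[O:2].O[CH2:7][CH2:6][NH2:1]`

The bonds to be made and broken, C7-C5, H1-O2, C7-C6 and N1-H1, belong to the reaction `[H]/N=C(\N)[C:5](O)=[O:2].O[CH2:7][CH2:6][NH2:1]>>[H]/N=C(\N)[C:5](O)([OH:2])[CH2:7]O.[NH:1]=[CH2:6]`. A carbon-carbon bond forms, a hydrogen-oxygen bond forms, a carbon-carbon bond breaks, a hydrogen-nitrogen bond breaks, a carbon-nitrogen single bond becomes a double bond and a carbon-oxygen double bond becomes a single bond: this step and the other members of its class, steps that start from two molecules, taken from a public data set and computed anew, share this pattern of bonds. The class takes in which changing bonds share an atom and leaves out all else in a structure; in size the members go up to 10 non-hydrogen atoms.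

One reactant, `[H]/N=C(\N)[C:5](=[O:2])O`, is a carboxylic acid: C5 carries a hydroxyl group, the carbonyl oxygen O2 and an amidine carbon, which bears an imine nitrogen and an amino group. The other reactant, `[NH2:1][CH2:6][CH2:7]O`, is ethanolamine. In it, C7 is a methylene carbon bearing a hydroxyl group, C6 is the methylene carbon bonded to C7, and N1 is an amino nitrogen on C6 with two hydrogens, one of them H1. The new bond C7-C5 joins a methylene carbon of ethanolamine to the carbonyl carbon of the acid, and C7-C6 is the bond between the two carbons of the chain. H1 is bonded to N1 in the reactant and to O2 in the product. C6-N1 rises to a double bond, and C5-O2 drops to a single bond. At the saddle point the reacting atoms form a ring of six atoms: C5, O2, H1, N1, C6 and C7. One product, `[H]/N=C(\N)[C:5](O)([OH:2])[CH2:7]O`, has C5 as a saturated carbon bearing two hydroxyl groups, a hydroxymethyl group built on C7, and the amidine carbon. The other product, `[CH2:6]=[NH:1]`, is methanimine, in which C6 bears two hydrogens and N1 bears one.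

Both barriers are electronic energies in the gas phase, counted from the separated molecules, on geometries from B3LYP-D3(BJ)/def2-SVP. +2.0 kcal/mol: by so much this step's barrier moves from M06-2X/def2-TZVP, 80.2 kcal/mol, to ωB97M-V/def2-TZVP, 82.2 kcal/mol. Over 98 steps of the class, computed alike, that change has a median of +1.6 kcal/mol; its middle eight tenths run from +0.6 kcal/mol to +2.7 kcal/mol: this step lies inside that span. Take the barrier at M06-2X/def2-TZVP of a next step computed alike and add the median of its class; the barrier at ωB97M-V/def2-TZVP should lie within 1.1 kcal/mol of that: of the steps counted, eight of ten or more bear that out. If nothing is added, this step's barrier at M06-2X/def2-TZVP is 2.0 kcal/mol off the one at ωB97M-V/def2-TZVP; the sum with the median, 81.8 kcal/mol, is 0.4 kcal/mol off, within the allowance. This step belongs to the 98 steps counted.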